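How high is the barrier between this radical and its new ring? I write the step down: `c1(ccccc1)C(C)(n1ncc(N(C[CH:4]=[CH2:1])C(c2n[nH]c3c2cccc3)=O)[c:3]1)C>>c12c(cccc2)c(n[nH]1)C(=O)N1c2[c:3](n(nc2)C(c2ccccc2)(C)C)[CH2:1][CH:4]C1`. The drawing shows a six-membered ring closure by an aryl radical onto an allyl group.

I read the left side. C3 is a ring carbon with an unpaired electron and no hydrogen. Its ring has five members, two of them adjacent nitrogens. One ring neighbour of C3 is the nitrogen bearing a quaternary carbon with two methyl groups and a phenyl ring. The other neighbour carries the amide nitrogen. That amide nitrogen holds the allyl group and a carbonyl group, and the carbonyl carbon is joined to the indazole. In the allyl group, C4 is the inner alkene carbon and C1 is the methylene end.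

Now the bonds. One bond forms: C1-C3. None breaks. C1-C4 becomes a single bond. On the right, the unpaired electron sits on C4. That is my list, and I stand by it.

Next, two questions. How far apart are C1 and C3 in the transition structure? How much has C1-C4 stretched there? I look at the saddle point. It has C1-C3 measuring 2.33 Å in the transition structure. In the product I find C1-C3 of length 1.49 Å at the path's product end. I turn to the other bond and take it picture by picture. I note C1-C4 at 1.32 Å at the path's reactant end, C1-C4 measuring 1.35 Å at the saddle, and C1-C4 measuring 1.49 Å at the path's end.

Now I need energies: gas-phase electronic energy is meant, measured from the minimum at the start of the path. A neural network potential named OrbMol v2 gave both energies and geometries. How high is the climb? The calculation yields a barrier that comes to 3.6 kcal/mol. Where does the step finish? I write down a reaction energy of -42.6 kcal/mol between the path's two minima. A single starting conformer stands behind the barrier. The potential approximates ωB97M-V with def2-TZVPD.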